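Notes on this pair, for later. The drawing comes first: `C[C:3](=[CH2:8])[C:4](F)=[CH2:6].FC[CH:2]=[O:7]>>C[C:3]1=[C:4](F)[CH2:6][C@H:2](CF)[O:7][CH2:8]1`. The diene `[CH2:8]=[C:3](C)[C:4](=[CH2:6])F` is common to both members, with the methyl group on C3 and the fluorine on C4. C6 and C8 are its two methylene ends. In `[O:7]=[CH:2]CF` the carbon next to C2 holds one fluorine, and in `[O:7]=[CH:2]Cc1c(F)c(F)c(F)c(F)c1F` that same carbon holds a pentafluorophenyl ring. That is the one change, and it sits next to C2, an atom that gains a bond.

As drawn, C6-C2 forms and C8-O7 forms, and a ring of six atoms closes. C2-O7 drops to a single bond, as do C6-C4 and C3-C8, while C4-C3 rises to a double bond.

From the structures alone, one would expect a contest of two effects. The forecaster reasoned that the fluorine should activate the carbonyl strongly through the bonds. It thought the ring would pull less, with the methylene in between. The forecaster judged the fluoro member slightly ahead on that activation alone. The forecaster reasoned that the large ring should bring attractive contacts to the diene at the transition state, contacts that the separated molecules would lack. Those contacts were expected to outweigh the extra activation of the fluoro member. The forecaster concluded that the pentafluorophenyl member would have the lower barrier, by a small margin.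

Energies are given in electronic energy at ωB97M-V/def2-TZVP//B3LYP-D3(BJ)/def2-SVP in the gas phase and a barrier is counted from the separated molecules, unless something else is named. The members are compared by their exo transition states, and the endo ones are left out. The blind forecast that the pentafluorophenyl member would have the lower barrier does not hold: the barrier in electronic energy above the separated molecules at ωB97M-V/def2-TZVP//B3LYP-D3(BJ)/def2-SVP in the gas phase for the pentafluorophenyl member, 24.6 kcal/mol, is higher than that for the fluoro member, 23.1 kcal/mol. As to the size of the gap, the blind forecast of 1.5 kcal/mol for the gap by which the pentafluorophenyl member would lie below the other, both barriers taken in electronic energy above the separated molecules at ωB97M-V/def2-TZVP//B3LYP-D3(BJ)/def2-SVP in the gas phase, came out 3.0 kcal/mol too large. In the calculation, the barrier in electronic energy above the separated molecules at ωB97M-V/def2-TZVP//B3LYP-D3(BJ)/def2-SVP in the gas phase of the pentafluorophenyl member lies 1.5 kcal/mol above that of the fluoro member.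

Now the transition states. The group stands next to C2. The bond to ask about next is C6-C2. The bond orders are of Wiberg's kind, in the IAO basis, at B3LYP-D3(BJ)/def2-SVP. The two members are about the same in the C6-C2 distance, the mean share of their change in bond order that the two forming bonds have made and the synchronicity, all at the transition state. The optimised structures show lengths of 1.98 Å for C6-C2 and 2.13 Å for C8-O7 at the transition state of the fluoro member, and lengths of 2.01 Å for C6-C2 and 2.08 Å for C8-O7 at the transition state of the pentafluorophenyl member.

Then C8-O7, the bond to the carbonyl oxygen. C8-O7 at the transition state of the fluoro member, 2.13 Å, is longer than that bond at the transition state of the pentafluorophenyl member, 2.08 Å. Within each member, at the transition state of the fluoro member, C6-C2 is further along than C8-O7, and at the transition state of the pentafluorophenyl member, C8-O7 is less advanced than C6-C2. Along the path, the transition state is central in both members.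

For the product side, the reaction energy in electronic energy between the separate, relaxed molecules of the two sides at ωB97M-V/def2-TZVP//B3LYP-D3(BJ)/def2-SVP in the gas phase for the pentafluorophenyl member, -29.1 kcal/mol, is higher than that for the fluoro member, -30.3 kcal/mol. One more pair of barriers is worth keeping beside the first: the barrier in electronic energy above the separated molecules at B3LYP-D3(BJ)/def2-SVP in the gas phase for the fluoro member, 16.9 kcal/mol, is lower than that for the pentafluorophenyl member, 18.0 kcal/mol.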